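I start with what is drawn. The reactant is `C=[C:9]1[C:6](N)=[C:2](C)O[CH2:8]1`. It is a five-membered ring holding one oxygen. C9 carries a methylene group outside the ring. C6 carries the amino group. C2 carries the methyl group and is bonded to the ring oxygen. C8 is the ring methylene, sitting between the oxygen and C9. The product is `C=[C:9]=[C:6](N)[C@@:2]1(C)O[CH2:8]1`.

Now the bonds. C8-C9 breaks. C8-C2 forms. C8 stays on the oxygen, and C2 is on that oxygen too, so a three-membered ring of C8, C2 and oxygen closes. C2-C6 drops to a single bond. C6-C9 rises to a double bond. C9 keeps its outer methylene, so it ends with two double bonds. The reacting atoms C8, C9, C6 and C2 make a ring of four at the transition state.

What would one expect from this alone? The forecaster reasoned that the product should lie well above the reactant in energy. It reasoned that a carbon shift through such a small ring should be costly, and it expected a high barrier for that reason. The forecaster argued that an energetically unfavourable step should have a product-like transition state, so it expected a late one. It thought that the old bond of C8 would have to give way largely before the new one could develop. The forecaster pictured no intermediate and expected a single continuous stage over one barrier.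

I need conventions before I look at anything. For energies, barriers are counted from the minimum at the reactant end of the path; unless something else is named they are given in electronic energy, in the gas phase, at B3LYP-D3(BJ)/def2-SVP. For the bonding, charges are IAO charges and bond orders are Wiberg bond orders in the IAO basis.

I walk the path from the reactant end. Where is the top, and where does C8 stand between its two partners there? The calculation places the summit like this: at 65% of the stretch of the path in which the bonds change the electronic energy at B3LYP-D3(BJ)/def2-SVP in the gas phase is 89.8 kcal/mol above the minimum at the reactant end of the path, with C8-C2 at 1.87 Å (bond order 0.54), C8-C9 at 2.33 Å (0.30). On position, the blind forecast that the transition state would be late holds: judged by how far the bond changes have come, the transition state is late.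

How high is that, stated as a barrier? The calculation gives an 89.8 kcal/mol barrier in electronic energy above the minimum at the reactant end of the path at B3LYP-D3(BJ)/def2-SVP in the gas phase. A second treatment on the same geometry gives a 91.4 kcal/mol barrier in electronic energy above the minimum at the reactant end of the path at ωB97M-V/def2-TZVP//B3LYP-D3(BJ)/def2-SVP in the gas phase. On the height, the blind forecast of 50.0 kcal/mol for the barrier in electronic energy above the minimum at the reactant end of the path at B3LYP-D3(BJ)/def2-SVP in the gas phase came out 39.8 kcal/mol too low.

Next question: how do the two bonds of C8 share the work? For the new bond, C8-C2 reaches half of its change at 62% of the stretch of the path in which the bonds change. For the old one, C8-C9 reaches half of its change at 50% of that stretch. On the sequence, the blind forecast that C8-C9 would change before C8-C2 along the path has the numbers leaning in its favour: they put C8-C9 ahead, though not by enough on every measure for a firm call.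

I go on past the top, toward the product end. What I want to see there is the small ring and the distance from C8 to its old partner. Close to the end of the stretch the calculation shows this: at 99% of the stretch of the path in which the bonds change the electronic energy at B3LYP-D3(BJ)/def2-SVP in the gas phase is 66.0 kcal/mol above the minimum at the reactant end of the path, with C8-C2 at 1.59 Å (bond order 0.92), C8-C9 at 2.51 Å (0.04).

One thing is left, the shape of the whole path. On that, the blind forecast that the path would run in one stage holds: the path runs in one stage.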